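`[O:1]([C:5](N1CCC[C@@H]1C(=O)N[C@H]1CC(=O)N(C1=O)CC(N)=O)=[O:7])[C:4]([CH3:2])(C)C`

How long is the bond between O1 and the tert-butyl carbon C4 at the transition state of this step? The step as drawn is `[O:1]([C:5](N1CCC[C@@H]1C(=O)N[C@H]1CC(=O)N(C1=O)CC(N)=O)=[O:7])[C:4]([CH3:2])(C)C>>[C:4](C)(=[CH2:2])C.C(N1C(=O)C[C@@H](C1=O)NC(=O)[C@H]1CCCN1[C:5]([OH:7])=[O:1])C(=O)N`. In kind, the step is a loss of isobutene from a tert-butyl carbamate.

Begin with the drawing. C4 bears no hydrogen of its own. It carries two plain methyl groups, the methyl carbon C2 and the oxygen O1. O1 links C4 to the carbonyl carbon C5, and C5 holds the doubly bonded oxygen O7 and the nitrogen of a five-membered ring. C2 has three hydrogens in the reactant, and H2 is the one that changes partner. On the right of the arrow, the former H2 is bonded to O7, O1 is the doubly bonded oxygen on C5, and C4 and C2 share the double bond of isobutene.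

One bond forms, O7-H2. Two break, C4-O1 and C2-H2. C5-O7 becomes single, while O1-C5 and C4-C2 each rise to a double bond.

That leaves plain questions. How far apart are O7 and H2 at the transition state? How much has C2-H2 stretched, and how much C4-O1? What does the step cost, and where does it come out?

For comparison, the optimised reactant has C4-O1 at 1.47 Å at the start of the path and C2-H2 at 1.09 Å at the path's reactant end. The product side has O7-H2 at 0.98 Å at the path's product end. The transition state has lengths of 1.51 Å for O7-H2 and 2.33 Å for C4-O1 and 1.21 Å for C2-H2 in the transition structure.

Lengths are one measure, and bond orders are another. For how far each bond has changed, the bond orders are Wiberg values, by GFN2-xTB. The three bonds that form or break come out at a bond order of 0.22 for O7-H2 in the transition state, a bond order of 0.13 for C4-O1 and a bond order of 0.58 for C2-H2.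

What about the three bonds between heavy atoms that stay in place, C5-O7, O1-C5 and C4-C2? Those show a bond order of 1.34 for C5-O7, a bond order of 1.38 for O1-C5 and a bond order of 1.36 for C4-C2.

Now the height of the step. For this, counting starts at the minimum at the start of the path, in gas-phase free energy (298 K, 1 atm, low modes after Grimme). Behind both energies and geometries stands the neural network potential OrbMol v2. The potential imitates ωB97M-V with def2-TZVPD. Electronic energies were corrected by a small network trained on related steps at the potential's target DFT level.

How high is it? The calculation returns a 31.3 kcal/mol barrier. And the balance between the two sides? Here the computed step has an energy change of 5.3 kcal/mol between the minima at either end, with the products still together as one complex. The barrier is that of one starting conformer. Not drawn is a hydrogen bond at all three points, from a hydrogen on nitrogen to O1. The thermal terms come from the uncorrected potential.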